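I start with what is drawn. One partner is `[CH2:7]=[CH:8]C`. Its double bond joins C7, a terminal methylene end, to C8, which bears a methyl group. The other partner is `C[NH:6][CH3:5]`. Its nitrogen N6 carries the hydrogen H6 and two methyl groups. One of these methyl carbons is C5, and H5 sits on it.

Now the products, `[CH2:5]=[N:6]C` and `C[CH2:8][CH3:7]`. I go through the bonds one by one. C5-H5 breaks. N6-H6 breaks. H5-C7 forms. H6-C8 forms. C5-N6 rises to a double bond. C8-C7 drops to a single bond. Two hydrogens pass from one molecule to the other. The reacting atoms at the transition state form a ring of six: N6, C5, H5, C7, C8, H6.

What would one say from the structures alone? The forecaster reasoned that the lone pair on N6 weakens C5-H5, so that H5 would leave like a hydride. It thought that H6 would move like a proton. The forecaster mistakenly argued that H5 arriving at C7 would put positive charge on C8, where the methyl group should steady it, though an arriving hydride would in fact put negative charge there. It therefore expected C5-H5 to stretch before H5-C7 forms, and it expected the transfer from nitrogen to trail. The forecaster pictured all of this over a single saddle, so the path should run in one stage. It reasoned that two strong sigma bonds would have to weaken while the new pi bond is still missing, and that the alkene would offer no polar handle. The barrier should accordingly be high. The forecaster judged the step to be somewhat exothermic, and it expected a central transition state from that.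

Now I walk the path. I fix the conventions before anything else: barriers are counted from the complex of the two partners; unless something else is named they are given in electronic energy, in the gas phase, at B3LYP-D3(BJ)/def2-SVP. Also, the bond orders are of Wiberg's kind, in the IAO basis.

I look at the reactant end of the stretch and ask where the two hydrogens stand. In the calculation, at 2% of the stretch of the path in which the bonds change the electronic energy at B3LYP-D3(BJ)/def2-SVP in the gas phase is 15.1 kcal/mol above the complex of the two partners, with H5-C7 at 1.86 Å (bond order 0.07), H6-C8 at 1.87 Å (0.05), C5-H5 at 1.11 Å (0.89), N6-H6 at 1.03 Å (0.86).

Next I want the top. Where does it lie? The transition state comes at 43% of the stretch of the path in which the bonds change. The climb to it comes out as a 39.5 kcal/mol barrier in electronic energy above the complex of the two partners at B3LYP-D3(BJ)/def2-SVP in the gas phase. A second level on the same geometry gives a 48.3 kcal/mol barrier in electronic energy above the complex of the two partners at ωB97M-V/def2-TZVP//B3LYP-D3(BJ)/def2-SVP in the gas phase. On the height, the blind forecast of 48.0 kcal/mol for the barrier in electronic energy above the complex of the two partners at B3LYP-D3(BJ)/def2-SVP in the gas phase came out 8.5 kcal/mol too high. As to the place of the saddle, the blind forecast that the transition state would be central holds: judged by how far the bond changes have come, the transition state is central.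

Then the sequence of the bonds. I take the hydride side. C5-H5 reaches half of its change at 41% of the stretch of the path in which the bonds change, and H5-C7 reaches half of its change at 41% of that stretch. The blind forecast that C5-H5 would change before H5-C7 along the path stays open: the calculation does not settle it.

Is there any stop on the way across? The forecast that the path would run in one stage holds: the path runs in one stage.

Finally I go to the product end and look at the same four distances. There, at 99% of the stretch of the path in which the bonds change the electronic energy at B3LYP-D3(BJ)/def2-SVP in the gas phase is 9.5 kcal/mol above the complex of the two partners, with H5-C7 at 1.11 Å (bond order 0.92), H6-C8 at 1.11 Å (0.88), C5-H5 at 1.96 Å (0.04), N6-H6 at 1.77 Å (0.07).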